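The bonds to be made and broken are set out in the labelled reaction `[NH+:6]1(CCCC1)[C@]([C@H]([C@](C(O)=O)(O)Cc1ccc(O)cc1)OC(/C=C/c1ccc(c(c1)O)O)=O)([O-:5])OCC(F)(F)F.c1ccc[c:2](=[O:7])[nH:9]1>>C(O[C@@]([OH:5])([N:6]1CCCC1)[C@H]([C@](Cc1ccc(O)cc1)(C(=O)O)O)OC(/C=C/c1ccc(O)c(O)c1)=O)C(F)(F)F.c1[n:9][c:2](ccc1)[OH:7]`. O5-H9 and H6-O7 form; N6-H6 and N9-H9 break. The drawing shows a proton relay by way of 2-pyridone that turns a zwitterionic tetrahedral adduct into the neutral one. In the substrate, O5 bears the negative formal charge and N6 the positive one, and both atoms are attached to the same tetrahedral carbon. That carbon also carries a trifluoroethoxy group and is bonded to a carbon bearing the ester oxygen. The nitrogen-containing ring of the substrate is saturated and five-membered. N6 is its nitrogen and holds H6. The pyridone is a six-membered ring. In it, N9 holds H9, and the neighbouring C2 carries O7 as a carbonyl oxygen. In the products, the former H9 sits on O5, which is now a hydroxy oxygen, and the former H6 sits on O7. N6 is a neutral amine nitrogen, and N9 holds no hydrogen. O7-C2 falls to a single bond. The products carry no formal charges.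

Two hydrogens change partners in this step, and the structures leave several questions open. In the calculation, the two bonds that have to break measure N6-H6 at 1.04 Å in the path's first minimum and N9-H9 at 1.05 Å in the path's first minimum. How long are the four bonds at the transition state? Which hydrogen sits nearer its new oxygen, H9 or H6? And which nitrogen keeps its hydrogen closer, N6 or N9? For the bonds that break, N6-H6 at the transition state, 1.10 Å, is shorter than N9-H9, 1.39 Å. For the bonds that form, O5-H9 at the saddle, 1.13 Å, is shorter than H6-O7, 1.49 Å. The two new bonds in the products measure O5-H9 at 0.99 Å at the product end and H6-O7 at 1.01 Å in the path's last minimum.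

And the bond orders at the transition state? GFN2-xTB yielded the Wiberg bond orders. The bonds that form have a bond order of 0.54 for O5-H9 in the transition structure and a bond order of 0.20 for H6-O7. The bonds that break have a bond order of 0.69 for N6-H6 and a bond order of 0.33 for N9-H9. What of the carbon-oxygen bond of the pyridone, drawn double on one side of the reaction and single on the other? The optimised structure has a bond order of 1.38 for O7-C2.

How high is the barrier, and where does the step end? OrbMol v2 (a neural network potential) supplied both geometries and energies. For the energies, barriers start from the minimum on the reactant side, in gas-phase electronic energy, save where noted; at the start of the path the molecules lie together as one complex. For this step the calculation yields a 5.1 kcal/mol barrier. The two sides of the step are separated by a 0.4 kcal/mol reaction energy, from one end of the path to the other, with the products still together as one complex. The barrier rests on a single initial conformer. The potential stands in for ωB97M-V in def2-TZVPD. The energy of the saddle point was lowered by three tenths of a kcal/mol, a shift fitted to DFT on related steps.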